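`C[N+:4](C)([O-:3])[CH2:7]/[CH:6]=[CH:8]/c1cccc(F)c1`

Take the bonds C8-O3 and C7-N4 in this reaction: `C[N+:4](C)([O-:3])[CH2:7]/[CH:6]=[CH:8]/c1cccc(F)c1>>C[N:4](C)[O:3][C@@H:8](c1cccc(F)c1)[CH:6]=[CH2:7]`. C8-O3 forms and C7-N4 breaks, as you can see by reading the two sides against each other. What does the left side give you to work with? N4 has four neighbours: two methyl groups, O3 and the methylene carbon C7. It bears a formal plus charge, and O3 bears a formal minus charge. C7 is joined to C6, and C6 is joined by a double bond to C8. C8 carries a hydrogen and a benzene ring, with fluorine meta to the chain.

Now walk along the chain from O3: N4, C7, C6, C8. Which two atoms must meet? They are the two ends of that chain, O3 and C8. O3 keeps its bond to N4 and gains C8 as a new neighbour. What happens to the double bond? C8-C6 drops to a single bond, and C6-C7 rises to a double bond. C7 is left as a terminal methylene group, with nitrogen gone from it.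

And what of N4? It keeps both methyl groups and O3, so it has three neighbours on the right side. Neither N4 nor O3 bears a formal charge there. What about the fluorophenyl ring? It stands on C8 on both sides, and none of its own bonds change. C8 now has four different neighbours: hydrogen, the ring, C6 and O3. It is a stereocentre, drawn with one configuration in the product. No hydrogen moves, and every atom of the reactant is found in the product. All four bond changes belong to this one step.

Energies are electronic, at B3LYP-D3(BJ)/def2-SVP; the barrier is counted from the minimum at the reactant end of the path; each number in a solvent rests on single points at the gas-phase geometries and is set against the gas phase; 0.5 kcal/mol or less counts as about the same. The calculation finds a barrier of 9.2 kcal/mol in the gas phase for this rearrangement. In acetonitrile the conductor-like model raises the barrier by 4.6 kcal/mol and SMD raises it by 3.7 kcal/mol. In toluene the conductor-like model raises the barrier by 2.5 kcal/mol and SMD raises it by 1.8 kcal/mol. Of the two solvents in the conductor-like model, acetonitrile gives the higher barrier, by 2.1 kcal/mol. By charge is meant the IAO charge. The labelled atoms as drawn are O3, N4, C7, C6 and C8: C8-O3 forms, C7-N4 breaks, C6-C7 rises to a double bond and C8-C6 drops to a single bond. Signs aside, the labelled atoms bear 0.35 e less charge at the transition state than at the reactant end of the path. In every 100 steps computed alike whose labelled atoms bear over 0.10 e less charge, signs aside, at the transition state, acetonitrile in the conductor-like model lowers the barrier in 31, raises it in 34 and leaves it about the same in 35: this step belongs to the 34 with the higher barrier; in SMD acetonitrile raises this step's barrier. This step's gas-phase barrier is better taken from ωB97M-V/def2-TZVP, which on the same geometries gives 20.4 kcal/mol.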